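Which groups sit on the reacting atoms in `Fc1ccc(-c2ccc[c:5]([N+:1]#[C-:8])c2)cc1>>Fc1ccc(-c2ccc[c:5]([C:8]#[N:1])c2)cc1`? As drawn, from left to right, this step is a rearrangement of an isocyanide to a nitrile.

The reacting atoms are C5, N1 and C8. C5 is a carbon of a benzene ring, and each of its two ring neighbours carries a hydrogen. N1 is the nitrogen of the isocyano group on that ring carbon, and C8 is the terminal carbon of that group.

What is the molecule on the left? The isocyanide `[C-:8]#[N+:1][c:5]1cccc(-c2ccc(F)cc2)c1` consists of two six-membered benzene rings joined by a single carbon-carbon bond. One ring has a fluorine para to that link. The other ring holds the isocyano group meta to the link. A triple bond joins N1 to C8, with a formal plus charge on N1 and a formal minus charge on C8.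

What is the molecule on the right? The nitrile `[N:1]#[C:8][c:5]1cccc(-c2ccc(F)cc2)c1` has a cyano group on C5, meta to the link between the rings. Here C8 is the carbon of the group and N1 is its terminal atom, a triple bond joins them, and neither atom has a formal charge.

Which bonds are new and which are gone? C5-C8 forms, joining the ring carbon to the carbon of the group. C5-N1 breaks, and the ring carbon loses its bond to nitrogen.

One set of geometries, optimised at B3LYP-D3(BJ)/def2-SVP, serves both levels; all energies are electronic energies in the gas phase; each reaction energy is taken between the reactant and the product, each at its lowest located minimum.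

The reaction energy of this step is -19.2 kcal/mol at B3LYP-D3(BJ)/def2-SVP, -19.7 kcal/mol at ωB97M-V/def2-TZVP; that is a shift of -0.5 kcal/mol.

Over 192 counted steps of this class, the shift has a median of -0.5 kcal/mol, eight of ten from -0.6 kcal/mol to -0.3 kcal/mol; this step is among those counted and lies inside that span.

For a further step of this class, take 0.5 kcal/mol off its reaction energy at B3LYP-D3(BJ)/def2-SVP to estimate the one at ωB97M-V/def2-TZVP, allowing 0.2 kcal/mol, as far as that span reaches from the median; that margin is on the change of level alone.

On this step -19.2 kcal/mol less 0.5 kcal/mol gives -19.7 kcal/mol, which is the value computed at ωB97M-V/def2-TZVP to the tenth.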